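`Fc1ccc(-n2nc[c:6]3c2nc[cH:7][c:3]3-[c:5]2[cH:1]ncc[c:2]2[NH2:4])cc1`, compound P, begins at a fluorine on a benzene ring. The ring carbon opposite the fluorine is bonded to a nitrogen of a pyrazole ring, and that pyrazole ring is fused to a pyridine ring. Walking round the pyridine ring brings us to C3, which carries a second pyridine ring through its C5, and the bond C5-C3 is the axis. The step, each time, is the passage of two joined aromatic rings through one plane. Of the four atoms beside the axis of compound P, C6 belongs to a fused ring, C7 bears a hydrogen, C2 bears an amino group and C1 bears a hydrogen. The neural network potential OrbMol v2 gave the energies and geometries.

`c1cc2occc2c(Oc2c[cH:10][c:15](-[c:16]3[cH:14]ccc4ncc[n:17]43)[c:12]([NH2:13])c2)n1`, compound Q, begins at a furan ring fused to a pyridine ring. The pyridine carbon beside the ring nitrogen carries an ether oxygen, and that oxygen leads to a benzene ring. At the far side of this benzene ring, opposite the oxygen, C15 is bonded to C16, a carbon of a pyridine ring that is fused to an imidazole ring. The axis here is C15-C16. Around C15-C16 of compound Q, C12 bears an amino group, C10 bears a hydrogen, N17 belongs to a fused ring and C14 bears a hydrogen.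

`CCN(CC)Cc1c[cH:20][c:18](-[c:25]2[n:21]3c(ccc(-c4cccc([S@@+](C)[O-])c4)[n:19]3)n[cH:22]2)[c:24](F)c1`, compound R, begins at a diethylamino group, whose nitrogen is joined through a methylene group to a benzene ring. Opposite that methylene group stands C18, bonded to C25 of an imidazole ring. This imidazole ring is fused to a pyridazine ring, and the pyridazine ring carries, at the carbon beside N19, a further benzene ring with a methyl sulfoxide group. The axis is C25-C18. Of the four atoms beside the axis of compound R, N21 belongs to a fused ring, C22 bears a hydrogen, C24 bears a fluorine and C20 bears a hydrogen.

How do the barriers of these three rank? The answer begins with the path of each turn, read in the same order: the atoms that meet, the angle, then the contact.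

In the flat form of compound P C2 lines up with C7, and C1 with C6. At the top of the barrier the angle between the two ring planes of compound P comes to 5°; it is about 50° in the starting form and about 50° in the final form. N4-C2 of compound P turns as well on the way. Where C2 of compound P passes C7, H4···H7 closes to 1.78 Å at the top of the barrier.

The second drawing is read alike. At the top of the barrier C12 of compound Q faces C14 and C10 faces N17. The twist about C15-C16 of compound Q goes from about 70° in the starting form to 3° at the top of the barrier and to about 60° in the final form. Where C12 of compound Q passes C14, H13···H14 closes to 1.83 Å at the top of the barrier.

The third drawing follows. At the top of the barrier N21 of compound R faces C20 and C22 faces C24. At the top of the barrier the twist about C25-C18 of compound R comes to 2°; it is about 40° in the starting form and about 35° in the final form. Where N21 of compound R passes C20, N19···H20 closes to 2.20 Å at the top of the barrier.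

The scale is gas-phase electronic energy, from the starting form. The calculation returns an 11.0 kcal/mol barrier for compound P and a barrier of 18.4 kcal/mol for compound Q. The last path passes a saddle point 1.4 kcal/mol above the start for compound R. One starting conformer of each molecule was followed. The end minus the start of compound P comes to 0.1 kcal/mol, and the two count as level. A single saddle point was computed for each molecule, and more may exist. The end minus the start of compound Q comes to 0.4 kcal/mol, and the two count as level. The potential approximates ωB97M-V/def2-TZVPD. End minus start of compound R comes to 0.3 kcal/mol, and the two count as level. From the lowest barrier to the highest the order is compound R, compound P, compound Q. That answers the question posed above. These are different molecules, so a gap in barrier need not come from the axis alone.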